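Groups on the reacting atoms first, as drawn in `C[C:8]#[N+:7][C-:3](c1ccoc1)[CH:1]=[CH2:9]>>C[C:8]1=[N:7][C:3](c2ccoc2)=[CH:1][CH2:9]1`: a methyl group sits on C8, and C3 carries a furan ring plus the vinyl group made up of C1 and C9. The step drawn here, read from left to right, is a 1,5-electrocyclisation of a C-vinyl nitrile ylide.

The reactant has one ring, the furan, and five reacting atoms in an open run: C8, N7, C3, C1, C9. C8 is triply bonded to N7, and N7 is singly bonded to C3. N7 bears the formal plus charge and C3 the formal minus charge, and the molecule is neutral overall. C3 has three neighbours: N7, C1 and the furan ring. That ring is joined to C3 through a ring carbon with no bond to the ring oxygen. C1 bears one hydrogen and is doubly bonded to C9, a terminal methylene carbon with two hydrogens. C8 has two neighbours, N7 and the methyl carbon.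

C8 and C9 are the two ends of the run, and they are the atoms that get joined. C8-C9 forms, the one new bond of the step, and no drawn bond breaks. C1-C9 drops to a single bond, C3-C1 rises to a double bond, and C8-N7 goes from triple to double. No hydrogen changes its atom. The product has a new five-membered ring of four carbons and one nitrogen, and it carries no formal charges. C8 now bears the methyl group, N7 and C9, while C3 bears the furan ring, N7 and C1.

Electronic energies in the gas phase, barriers from the reactant at its lowest located minimum; both levels on geometries from B3LYP-D3(BJ)/def2-SVP. The barrier of this step: 11.8 kcal/mol at B3LYP-D3(BJ)/def2-SVP; 9.2 kcal/mol at ωB97M-V/def2-TZVP; the move, -2.6 kcal/mol. The class's own record, 65 steps computed alike: a median move of -2.7 kcal/mol, eight of ten from -3.4 kcal/mol to -2.3 kcal/mol: this step lies inside that span. A next step of this class computed alike: its barrier at B3LYP-D3(BJ)/def2-SVP plus the class's median, give or take 0.7 kcal/mol, is what to expect at ωB97M-V/def2-TZVP: it held in eight of ten or more of these steps. For this step too the sum came within the allowance: 9.1 kcal/mol, 0.1 kcal/mol from its barrier at ωB97M-V/def2-TZVP; without the median added the miss is 2.6 kcal/mol; this step is itself among the 65 steps counted.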